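The first structure is `CC1(C(N)=O)CC1N`, with labels `N[C:9](=[O:5])[C:8]1([CH3:7])[CH2:2][CH:10]1[NH2:1]`. As drawn it is a cyclopropane: a three-membered ring made of carbon only. The ring atoms are C8, C2 and C10. C8 has no hydrogen; it carries the methyl carbon C7 and the amide carbon C9, whose carbonyl oxygen is O5. C2 is a plain methylene. C10 carries H10 and the amino nitrogen N1, and H1 is one of the two hydrogens on N1.

Our convention, and no finding, settles which of several like atoms carries a label into the next step; apart from that an atom keeps its label through the whole chain. From the first structure to the last, by the labels: C10-C7, C9-H10 and O5-H1 are there at the end and were not at the start; C10-C2, C7-C8, C10-H10 and N1-H1 were there at the start and are not at the end.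

Questions to keep in mind while reading on. Which of these changes belongs to which step? What does the molecule between the two steps look like? How high is each barrier, and how far has each bond come at its saddle point?

First step. In step 1 C10-C7 forms and C10-C2 and C7-C8 break. That gives `C=C(C(N)=O)C(C)N`, with labels `N[C:9](=[O:5])[C:8](=[CH2:2])[CH:10]([NH2:1])[CH3:7]`. Reading it off the drawing: with C10-C2 broken the ring is open, and no ring is left. The methyl carbon C7 now sits on C10 and not on C8: C7-C8 is lost and C10-C7 is a new bond. C8-C2 rises to a double bond, which makes C2 a terminal methylene end on C8. C8 keeps the amide carbon C9 and stays bonded to C10; C10 keeps H10 and N1. Four atoms share in this change: C10, C2, C8 and C7. At the saddle point the reacting atoms form a ring of four atoms.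

How high is the barrier? A barrier counts from the molecule before its step, optimised on its own; all energies are electronic energies, without zero-point or thermal corrections, at B3LYP-D3/TZVP in the gas phase. A trained classifier tied each saddle point to its reaction in the RGD1 data set, which reports no path followed from any of them at a DFT level; the energies, at B3LYP-D3/TZVP, are the set's own; bond orders and charges are ours, at B3LYP-D3(BJ)/def2-SVP on its geometries. The data set lists step 1 in the opposite direction: there the side told here as the reactant is listed as the product, and the barrier told here is counted from the data set's own energies of the saddle point and of that side. The calculation finds a barrier of 65.7 kcal/mol for step 1. The way back has a reverse barrier of 71.8 kcal/mol for step 1. With these comes a reaction energy of -6.1 kcal/mol for step 1.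

What does the picture at the saddle point look like? It shows lengths of 2.49 Å for C10-C2 and 1.81 Å for C7-C8 and 2.15 Å for C10-C7 at the saddle point of step 1. A note for the numbers that come next: the bond orders are of Wiberg's kind, in the IAO basis and the charges are IAO charges, at B3LYP-D3(BJ)/def2-SVP on the data set's geometries. For the two breaking bonds I write down a bond order of 0.16 for C10-C2 at the saddle point of step 1 and a bond order of 0.60 for C7-C8. The forming bond has a bond order of 0.27 for C10-C7, and the ring bond that turns into the alkene has a bond order of 1.27 for C8-C2.

Second step, on the open-chain amide. In its reactant C10 carries H10, the methyl carbon C7, N1 and C8; C9 is the amide carbonyl carbon on C8, with O5 doubly bonded to it. In step 2 C9-H10 and O5-H1 form and C10-H10 and N1-H1 break. The product is `[H]/N=C(\C)C(=C)C(N)O`, with labels `[H]/[N:1]=[C:10](/[C:8]([CH:9](N)[OH:5])=[CH2:2])[CH3:7]`. Reading it off: the former H10 sits on C9 and not on C10, that is, C10-H10 breaks and C9-H10 forms. The former H1 sits on O5 and not on N1: N1-H1 breaks and O5-H1 forms. C10-N1 rises to a double bond, giving an imine whose nitrogen keeps one hydrogen. C9-O5 drops to a single bond; the former carbonyl carbon C9 now carries the former H10, a hydroxyl group, the amide's amino group and C8. The methylene end on C8 is drawn alike on both sides. At the saddle point the reacting atoms form a ring of six atoms: C10, H10, C9, O5, H1 and N1.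

Computed for this change is a barrier of 71.2 kcal/mol for step 2. The way back has a reverse barrier of 49.6 kcal/mol for step 2. It comes with a reaction energy of 21.6 kcal/mol for step 2.

How far has each of the four bonds to hydrogen come at that saddle point? The optimised structure has lengths of 1.50 Å for C9-H10 and 1.70 Å for O5-H1 and 1.94 Å for C10-H10 and 1.05 Å for N1-H1 at the saddle point of step 2. For H10 there is a bond order of 0.21 for C10-H10 and a bond order of 0.45 for C9-H10. For H1 there is a bond order of 0.75 for N1-H1 and a bond order of 0.13 for O5-H1. The two heavy-atom bonds show a bond order of 1.48 for C10-N1 and a bond order of 1.39 for C9-O5.

Now the two steps laid end to end. We have joined these steps, which the data set holds as separate entries: one entry's product is the next entry's reactant, and its energies in the two entries agree within 0.05 kcal/mol. The numbers do not say that a molecule would take this road. On the barriers: judged by electronic energy, step 2 is the slowest step of this chain: its barrier, 71.2 kcal/mol, is the largest, and it is also the largest rise to any later saddle point. The slowest step of this chain is not its highest point: step 2 has the largest barrier, and the highest point is the saddle point of step 1. On the heights: the highest point of this chain is the saddle point of step 1, 65.7 kcal/mol above the starting molecule. For the second saddle point: the saddle point of step 2 lies 65.1 kcal/mol above the starting molecule: the product of step 1 lies 6.1 kcal/mol below the starting molecule, and step 2's barrier of 71.2 kcal/mol comes on top of that. And for the closing side: this chain ends 15.5 kcal/mol above the starting molecule.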